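How much of the new carbon-carbon bond exists at the top of the barrier? I start from the drawing: `CC[C+]([CH:5]=[CH2:8])/[CH:3]=[CH:9]/CC>>CCC1=[CH:3][C@@H:9](CC)[CH2:8][CH+:5]1`. On the left I see an open chain cation. Its formal charge sits on the unlabelled central carbon. That carbon carries an ethyl group and two unsaturated arms. One arm runs through C5 to C8, a methylene end. The other runs through C3 to C9, and C9 bears a second ethyl group. On the right I see a five-membered ring. The formal charge there stands on C5. The step drawn here, read from left to right, is a 4 pi electrocyclic ring closure of a pentadienyl cation.

Now I list the changes. C8-C9 forms, and that is the one new bond. C8-C5 drops to a single bond. C3-C9 drops to a single bond. The bond between the central carbon and C3 rises to a double bond. The two arm ends are the atoms that meet, one a methylene carbon and one carrying an ethyl group. I need one convention here: by bond order is meant the Wiberg bond order in the IAO basis, by charge the IAO charge, at B3LYP-D3(BJ)/def2-SVP.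

Do those two ends shift in charge as they approach? I take the reactant, which has -0.16 e on C8 at the reactant end of the path and 0.05 e on C9. Then I take the transition state, which has -0.20 e on C8 at the transition state and 0.00 e on C9.

Next I go to the new bond itself. The optimised transition state has C8-C9 at 2.13 Å. The closed ring has C8-C9 at 1.54 Å at the product end of the path. Back at the transition state, I read C8-C9 with a bond order of 0.41 at the transition state. C8-C9 has covered 37% of the way to its product bond order. That settles my opening question.

What about the two drawn double bonds? At the same point I find C8-C5 with a bond order of 1.47 and C3-C9 with a bond order of 1.34. Where does this point lie between the two ends? The transition state is early. Is there any intermediate stage on the way? Along the path the bonds change in one stage.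

How high is the climb, then? I fix the convention: barriers are counted from the reactant at its lowest located minimum; unless something else is named they are given in electronic energy, in the gas phase, at ωB97M-V/def2-TZVP//B3LYP-D3(BJ)/def2-SVP. The climb comes out as a barrier of 9.9 kcal/mol in electronic energy above the reactant at its lowest located minimum at ωB97M-V/def2-TZVP//B3LYP-D3(BJ)/def2-SVP in the gas phase. Where does the step end? The closed ring comes with a -11.9 kcal/mol reaction energy in electronic energy between the separate, relaxed molecules of the two sides at ωB97M-V/def2-TZVP//B3LYP-D3(BJ)/def2-SVP in the gas phase.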